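The acetoxymethyl member: `CC(=O)OCC/[C:5]([CH2:1]COC(C)=O)=[O+:6]/[O-:7]>>CC(=O)OCC/[C:5](=[CH:1]/COC(C)=O)[O:6][OH:7]`

The trifluoromethoxy member: `FC(F)(F)OC/[C:5](=[O+:6]/[O-:7])[CH2:1]OC(F)(F)F>>FC(F)(F)OC/[C:5]([O:6][OH:7])=[CH:1]/OC(F)(F)F`

Read from left to right, both reactions drawn here are of one class: each is a 1,4-shift of a hydrogen from the syn alkyl group of a carbonyl oxide to its end oxygen.

The two structures differ in the group on C1: an acetoxymethyl group in the acetoxymethyl member, a trifluoromethoxy group in the trifluoromethoxy member. Each reactant is symmetric as drawn: the same group stands again on the other methylene carbon bound to C5. Each molecule is a carbonyl oxide, with C5 double-bonded to O6 and O6 bonded to O7; O6 carries the positive formal charge and O7 the negative one. C5 also bears C1, a methylene carbon with H1 as one of its two hydrogens. In both reactions H1 passes from C1 to the end oxygen: the H1-O7 bond forms and the H1-C1 bond breaks. In the same step C1-C5 rises to a double bond and C5-O6 drops to a single bond. The changed group therefore sits directly on an atom that loses a bond. In the acetoxymethyl member C1 is bonded to a methylene carbon, whose oxygen leads on to an acetyl group; in the trifluoromethoxy member C1 is bonded directly to an oxygen, which leads on to a carbon with three fluorines. No bond inside either group forms or breaks. Each product is a neutral alkene with a hydroperoxy group on C5: C1 keeps one hydrogen and the changed group, and the two oxygen atoms stay joined, with the former H1 now on O7.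

One set of geometries, from the gas phase, serves both media; a gap is called only where it is larger than 1.0 kcal/mol; the two barriers have one kind of zero: the reactant at its lowest located minimum; the kind of energy and the level stay the same throughout: electronic energy, at B3LYP-D3(BJ)/def2-SVP. The acetoxymethyl member's barrier stands at 17.3 kcal/mol and the trifluoromethoxy member's at 26.4 kcal/mol in the gas phase: the two lie 9.1 kcal/mol apart, and the acetoxymethyl member has the lower barrier. In a conductor-like polarizable continuum model of toluene the calculation gives 18.4 kcal/mol for the acetoxymethyl member and 27.4 kcal/mol for the trifluoromethoxy member; the gap is 9.0 kcal/mol, and the lower barrier is the acetoxymethyl member's. From the gas phase to the conductor-like model of toluene the acetoxymethyl member's barrier moves by +1.1 kcal/mol and the trifluoromethoxy member's by +1.0 kcal/mol; taken as the trifluoromethoxy member's barrier less the acetoxymethyl member's, the gap is +9.1 kcal/mol in the gas phase and +9.0 kcal/mol in the conductor-like model of toluene, a move of 0.1 kcal/mol. Across 82 counted pairs of 38 reactions in this class, 1.1 kcal/mol is the median size of a barrier's move and 0.4 kcal/mol that of a gap's; eight of ten gaps move by 1.0 kcal/mol or less; where the gap is called in the gas phase, in 54 pairs, the order holds in the conductor-like model of toluene in 48, turns in none and is too close to call in 6; the count holds this pair too. Should a further pair of this class come up, what the gap is in the gas phase serves as the estimate in the conductor-like model of toluene, and 1.0 kcal/mol is what eight of ten keep within; a single barrier is another matter: its median move, 1.1 kcal/mol, is at least twice the gap's, 0.4 kcal/mol; how true the continuum model is lies outside these numbers. This pair's own move of the gap, 0.1 kcal/mol, lies within the 1.0 kcal/mol of eight in ten; the order of the two holds, with the acetoxymethyl member the lower in the gas phase as in the conductor-like model of toluene.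

How often such an estimate holds was counted on some computed cases of the class; for further cases it may hold less often.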